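What can be read off the drawing before any number is asked for? The reactant `[CH:1](=[O:2])[CH2:5][C:7]#[C:4][CH2:8][OH:10]` carries an aldehyde group at one end, with H1 on the carbonyl carbon C1 and O2 double-bonded to it. C1 is joined to the methylene carbon C5. C5 sits on the alkyne carbon C7, which is triply bonded to C4. C4 holds the second methylene carbon, C8, and C8 bears the hydroxyl oxygen O10. The products are carbon monoxide `[C-:1]#[O+:2]`, the cumulene `[CH2:8]=[C:4]=[C:7]=[CH2:5]` and water `[OH2:10]`. So four bonds of the drawing are at stake. O10-H1 forms. C1-H1 breaks. O10-C8 breaks. C5-C1 breaks. The reacting atoms H1, C1, C5, C7, C4, C8 and O10 make up a ring of seven atoms at the transition state.

What would one expect from this alone? The forecaster reasoned that the alkyne in the middle of the ring would have to give way for the two ends to meet. It reasoned that three bonds would be given up against only one new bond, so the barrier should be very high. The forecaster thought the cumulene would be a costly product, so the transition state should lie late. On the hydrogen, the forecaster expected C1-H1 to stretch while O10 was still tied to C8, and it expected O10 to take up H1 only once O10-C8 lengthened. The forecaster held that the two heavy-atom cleavages would trail the hydrogen shift, so the path should show two stages through its one transition state.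

A sceptic needs conventions before numbers. For what comes next, by bond order is meant the Wiberg bond order in the IAO basis, by charge the IAO charge. Likewise, energies are given in electronic energy at B3LYP-D3(BJ)/def2-SVP in the gas phase, unless something else is named, and a barrier is counted from the minimum at the reactant end of the path.

Where do the four bonds stand near the start of the stretch? The thing to look at is whether H1 still belongs to C1 and how the two heavy-atom bonds stand beside it: at 26% of the stretch of the path in which the bonds change the electronic energy at B3LYP-D3(BJ)/def2-SVP in the gas phase is 48.4 kcal/mol above the minimum at the reactant end of the path, with O10-H1 at 1.60 Å (bond order 0.12), C1-H1 at 1.13 Å (0.80), O10-C8 at 1.61 Å (0.83), C5-C1 at 2.00 Å (0.65). The forecast that both heavy-atom cleavages would trail the hydrogen shift does not hold here: C5-C1 is already well stretched while H1 still belongs to C1.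

How high is the top? The calculation gives a 63.3 kcal/mol barrier in electronic energy above the minimum at the reactant end of the path at B3LYP-D3(BJ)/def2-SVP in the gas phase. On the same geometry it gives a 70.6 kcal/mol barrier in electronic energy above the minimum at the reactant end of the path at ωB97M-V/def2-TZVP//B3LYP-D3(BJ)/def2-SVP in the gas phase. On the height, the blind forecast of 62.0 kcal/mol for the barrier in electronic energy above the minimum at the reactant end of the path at B3LYP-D3(BJ)/def2-SVP in the gas phase came out 1.3 kcal/mol too low, which counts as a hit.

Where on the stretch is that top? According to the calculation, the transition state lies at 39% of the stretch of the path in which the bonds change. On its position, the blind forecast that the transition state would be late does not hold: judged by how far the bond changes have come, the transition state is central.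

How do the two bonds to H1 compare there? The calculation finds that at the transition state, O10-H1 and C1-H1 are about equally far along. On the sequence, the blind forecast that C1-H1 would change before O10-H1 along the path stays open: the calculation does not settle it.

Does the path break into parts? On its shape, the forecast that the path would run in two stages does not hold: the path runs in one stage.

What remains to be checked is the product end, where the question is whether the three fragments have let go of one another and what energy is left: at 99% of the stretch of the path in which the bonds change the electronic energy at B3LYP-D3(BJ)/def2-SVP in the gas phase is 31.5 kcal/mol above the minimum at the reactant end of the path, with O10-H1 at 0.97 Å (bond order 0.79), C1-H1 at 1.91 Å (0.10), O10-C8 at 2.49 Å (0.05), C5-C1 at 2.68 Å (0.06).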